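In `CC(C)CC[S:9][O:8][CH2:1][C:3]#[CH:6]>>CC(C)CC[S@@:9]([CH:6]=[C:3]=[CH2:1])=[O:8]` the bond to make is C6-S9 and the bond to break is C1-O8. As drawn, from left to right, this step is a [2,3]-sigmatropic rearrangement of a propargylic sulfenate to an allenyl sulfoxide.

The reactant is an open chain with no ring and no formal charge. S9 is divalent: it carries the isopentyl chain on one side and O8 on the other, each by a single bond. O8 is singly bonded to C1, a methylene carbon with two hydrogens. C1 is bonded to C3, and C3 is joined to C6 by a triple bond. C3 bears no hydrogen, and C6 is the terminal alkyne carbon with one hydrogen. S9 and C6 therefore stand at the two ends of the run S9, O8, C1, C3, C6. The new bond joins those ends, and the run is cut between O8 and C1. The isopentyl chain is a spectator as drawn: its branch point lies two methylene groups away from S9, and none of its bonds change. At the saddle point the reacting atoms form a ring of five atoms.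

In the product, C6-S9 is the new bond, and S9 bears the isopentyl chain, O8 and C6. O8-S9 rises to a double bond, which leaves O8 bonded to S9 alone. C3-C1 rises to a double bond, and C6-C3, triple in the reactant, is drawn double, so C3 is the central carbon of an allene. C1 is a terminal methylene group with its oxygen gone, and C6 carries S9 and one hydrogen. S9 is drawn as a stereocentre.

Counted from the reactant at its lowest located minimum: electronic energies, gas phase, geometries from B3LYP-D3(BJ)/def2-SVP throughout. The barrier of this step: 21.7 kcal/mol at B3LYP-D3(BJ)/def2-SVP; 22.7 kcal/mol at ωB97M-V/def2-TZVP; the move, +1.0 kcal/mol. Its class, 42 steps computed alike, has a median of +1.7 kcal/mol for that change, with eight of ten from +0.2 kcal/mol to +3.6 kcal/mol: this step lies inside that span. What to allow for on a next step of this class computed alike: 1.9 kcal/mol around the barrier at B3LYP-D3(BJ)/def2-SVP with the class's median added, as in eight of ten or more of these steps. This step's own sum, 23.4 kcal/mol, misses its barrier at ωB97M-V/def2-TZVP by 0.7 kcal/mol: within the allowance; without the median added the miss is 1.0 kcal/mol; this step is one of the 42 steps counted.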